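How near does the imine nitrogen have to come to the far end of the chain before the top of the climb to the ring is reached?

The step as drawn is `C/[N:6]=[CH:5]/[CH-:9][N+:8]#[C:4]c1cccnc1>>C[n:6]1[cH:5][cH:9][n:8][c:4]1-c1cccnc1`. The step drawn here, read from left to right, is a ring closure of a C-imidoyl nitrile ylide to an imidazole.

Start with the open chain on the left. N6 carries the methyl group and is double-bonded to C5. C5 and C9 each hold one hydrogen, and C9 bears the formal negative charge. Next along comes N8 with the formal positive charge, triple-bonded to C4, and C4 carries the pyridine ring. One bond forms, C4-N6, and nothing is drawn as broken. The drawn product holds a five-membered ring. Read with alternating single and double bonds, that ring demands a reshuffle: C5-N6 drops to a single bond, C9-C5 rises to a double bond and C4-N8 drops to a double bond.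

That leaves several open questions. How long is the new bond at the top of the climb? Do the three reshuffling bonds move along with it? Has charge passed from N6 to C4 by that point? How high is the climb, and where does the step end?

For the bookkeeping, by bond order is meant the Wiberg bond order in the IAO basis, by charge the IAO charge, at B3LYP-D3(BJ)/def2-SVP.

The optimised structure has C4-N6 at 2.65 Å at the transition state, and the finished ring has C4-N6 at 1.38 Å at the product end of the path. The new bond carries a C4-N6 bond order of 0.15 at the transition state, and C4-N6 stands at 7% of its change in bond order. The saddle point is early. Around the forming ring, the calculation finds a C5-N6 bond order of 1.71 at the transition state, a C9-C5 bond order of 1.21 and a C4-N8 bond order of 2.18.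

Now the charges on the two atoms that are joining. The chain starts with N6 with a charge of -0.34 e at the reactant end of the path and arrives with N6 with a charge of -0.34 e at the transition state. Its partner atom shows C4 with a charge of 0.15 e at the reactant end of the path and then C4 with a charge of 0.18 e at the transition state.

That leaves the energy. Unless something else is named, an energy here is an electronic energy at ωB97M-V/def2-TZVP on geometries from B3LYP-D3(BJ)/def2-SVP in the gas phase and a barrier is counted from the minimum at the reactant end of the path. The climb to the ring comes out as a barrier of 0.7 kcal/mol above the minimum at the reactant end of the path, in electronic energy at ωB97M-V/def2-TZVP//B3LYP-D3(BJ)/def2-SVP in the gas phase. The step ends with a reaction energy that comes to -68.0 kcal/mol between the minima at the two ends of the path, in electronic energy at ωB97M-V/def2-TZVP//B3LYP-D3(BJ)/def2-SVP in the gas phase.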